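`c1ccc([N+:4](=[CH2:8])[O-:6])cc1.N#C[C:3]#[C:1]C#N`

Two bonds have to be made here: C8-C3 and O6-C1. The whole change can be read from one member, `c1ccc([N+:4](=[CH2:8])[O-:6])cc1.N#C[C:3]#[C:1]C#N>>N#C[C:3]1=[C:1](C#N)[O:6][N:4](c2ccccc2)[CH2:8]1`. Nothing is drawn as broken outright. C8-N4 drops to a single bond, and the triple bond C3-C1 of `N#CC#CC#N` stands as a double bond in `N#C[C:3]1=[C:1](C#N)[O:6][N:4](c2ccccc2)[CH2:8]1`. N4-O6 is a single bond as drawn on both sides.

What has to be established next is how much of this is common ground. The second reactant is `N#C[C:3]#[C:1]C#N` in all five members, with a cyano group on C3 and another on C1. In the first reactant, C8 is a methylene end, N4 carries the positive formal charge and O6 the negative one. C8 and O6 are both bonded to N4. At the transition state the reacting atoms form a ring of five atoms, running C8, C3, C1, O6, N4 and back to C8. The ring drawn in `N#CC1=C(C#N)ON(c2ccccc2)C1` also has five atoms, and all the members share that drawn ring.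

So what differs? Only the group on N4, which stands directly on a reacting atom, between C8 and O6 in the ring. The phenyl member starts from `C=[N+]([O-])c1ccccc1`, the tert-butyl member from `C=[N+]([O-])C(C)(C)C`, and the allyl member from `C=CC[N+](=C)[O-]`. The (methoxycarbonyl)methyl member starts from `C=[N+]([O-])CC(=O)OC` and the cyclopropyl member from `C=[N+]([O-])C1CC1`.

Every one of these groups reaches N4 through a carbon atom, and that carbon is where a sorting can begin. In two members it is a ring carbon: the phenyl group is a ring of six carbons and the cyclopropyl group a ring of three. The other three groups have no ring. The tert-butyl group reaches N4 through a carbon that bears three methyl groups. The allyl and (methoxycarbonyl)methyl groups both reach N4 through a methylene carbon, which continues in the allyl group into a carbon-carbon double bond and in the other group into an ester group.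

The drawings end there, and they leave several questions open. How high is the barrier in each member? Where on the path does the transition state stand? How long are the two new bonds at that point, and how evenly do they form? What does each member release over the whole step? Each of these needs its own number, and none can be taken on trust from another.

The heights come first, and they need a stated convention. What follows is electronic energy at ωB97M-V/def2-TZVP on geometries from B3LYP-D3(BJ)/def2-SVP in the gas phase wherever nothing else is named, with each barrier counted from the separated molecules.

Take the two members at the head of the list, one with a ring on N4 and one without: the barrier in electronic energy above the separated molecules at ωB97M-V/def2-TZVP//B3LYP-D3(BJ)/def2-SVP in the gas phase for the phenyl member, 1.9 kcal/mol, and that for the tert-butyl member, 2.8 kcal/mol, are about the same. The pair that carries a methylene carbon on N4 comes next: the barrier in electronic energy above the separated molecules at ωB97M-V/def2-TZVP//B3LYP-D3(BJ)/def2-SVP in the gas phase for the allyl member, 3.7 kcal/mol, and that for the (methoxycarbonyl)methyl member, 3.3 kcal/mol, are about the same. Left over is the cyclopropyl member, with a 4.6 kcal/mol barrier in electronic energy above the separated molecules at ωB97M-V/def2-TZVP//B3LYP-D3(BJ)/def2-SVP in the gas phase for the cyclopropyl member. How wide is the whole spread? The five values cover a range of 2.7 kcal/mol between the lowest and the highest value of the barrier in electronic energy above the separated molecules at ωB97M-V/def2-TZVP//B3LYP-D3(BJ)/def2-SVP in the gas phase in the series.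

A height is one number, and a sceptic wants to see the top of the path as well. A yardstick has to be named for that. By bond order is meant the Wiberg bond order in the IAO basis, at B3LYP-D3(BJ)/def2-SVP. Where, then, does the transition state stand on the path? The transition state is early in all five members.

How much of the bond change does that amount to, member by member? On average the two forming bonds stand at 27% of their change in bond order at the transition state of the phenyl member, and on average the two forming bonds stand at 30% of their change in bond order at the transition state of the tert-butyl member. Turning to the two methylene-bearing groups, on average the two forming bonds stand at 29% of their change in bond order at the transition state of the allyl member, and on average the two forming bonds stand at 28% of their change in bond order at the transition state of the (methoxycarbonyl)methyl member. For the remaining group, on average the two forming bonds stand at 31% of their change in bond order at the transition state of the cyclopropyl member.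

An average can hide what each bond does, so the distances have to be looked at one bond at a time. What is the gap between O6 and C1 at this point? In rising order of the length of O6-C1 at the transition state: the allyl member, 2.02 Å, and the tert-butyl member, 2.02 Å, about the same; the (methoxycarbonyl)methyl member, 2.06 Å, and the cyclopropyl member, 2.08 Å, and the phenyl member, 2.09 Å, about the same.

The other new bond needs the same check. The optimised structures have a C8-C3 distance of 2.16 Å at the transition state of the cyclopropyl member, a C8-C3 distance of 2.21 Å at the transition state of the tert-butyl member and a C8-C3 distance of 2.23 Å at the transition state of the phenyl member. Then come a C8-C3 distance of 2.24 Å at the transition state of the allyl member and a C8-C3 distance of 2.26 Å at the transition state of the (methoxycarbonyl)methyl member.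

Distances between unlike atoms are a poor guide to evenness, which is a question of its own. How evenly do the two new bonds change in each member? The calculation assigns a synchronicity of 0.93 at the transition state of the phenyl member and a synchronicity of 0.98 at the transition state of the tert-butyl member. The other three show a synchronicity of 0.99 at the transition state of the allyl member, a synchronicity of 0.98 at the transition state of the (methoxycarbonyl)methyl member and a synchronicity of 0.89 at the transition state of the cyclopropyl member. A direct statement on the pair is possible for two members: at the transition state of the tert-butyl member, C8-C3 and O6-C1 are about equally far along, and at the transition state of the allyl member, C8-C3 and O6-C1 are about equally far along.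

One quantity remains, the energy of the whole step from the separate reactants to the ring. Does the reaction energy change from member to member along with the barrier? Ring closure to `N#CC1=C(C#N)ON(c2ccccc2)C1` comes with a reaction energy for the phenyl member of -55.7 kcal/mol in electronic energy between the separate, relaxed molecules of the two sides at ωB97M-V/def2-TZVP//B3LYP-D3(BJ)/def2-SVP in the gas phase. The ring `CC(C)(C)N1CC(C#N)=C(C#N)O1` is reached with a reaction energy for the tert-butyl member of -53.7 kcal/mol in electronic energy between the separate, relaxed molecules of the two sides at ωB97M-V/def2-TZVP//B3LYP-D3(BJ)/def2-SVP in the gas phase. For `C=CCN1CC(C#N)=C(C#N)O1` the calculation arrives at a reaction energy for the allyl member of -55.2 kcal/mol in electronic energy between the separate, relaxed molecules of the two sides at ωB97M-V/def2-TZVP//B3LYP-D3(BJ)/def2-SVP in the gas phase. The ester-bearing ring `COC(=O)CN1CC(C#N)=C(C#N)O1` stands at a reaction energy for the (methoxycarbonyl)methyl member of -56.6 kcal/mol in electronic energy between the separate, relaxed molecules of the two sides at ωB97M-V/def2-TZVP//B3LYP-D3(BJ)/def2-SVP in the gas phase. Closing the list, `N#CC1=C(C#N)ON(C2CC2)C1` carries a reaction energy for the cyclopropyl member of -54.7 kcal/mol in electronic energy between the separate, relaxed molecules of the two sides at ωB97M-V/def2-TZVP//B3LYP-D3(BJ)/def2-SVP in the gas phase.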